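Given `c1(C)cc(C)c(cc1)[C:8](/[CH:4]=[CH:3]/c1cnn(n1)-c1ccccc1)=O.[S-:6]CCO>>c1(-n2ncc(n2)[C@H:3](/[CH:4]=[C:8](/[O-])c2c(cc(cc2)C)C)[S:6]CCO)ccccc1`, the forecaster thought that the soft sulfur anion S6 would attack the beta carbon C3 of an aryl enone, and that the charge would flow through C4 and C8 onto the carbonyl oxygen. This is a conjugate addition of a thiolate to an unsaturated carbonyl compound. The forecaster had the drawings, the changing bonds, the method and what was asked, but no number.

What has to be known before any barrier can be named? One thing is how willing the acceptor is. The forecaster judged the enone a good acceptor. It reasoned that the triazole ring on C3 should lower the acceptor orbital further. The forecaster argued that the ortho-methyl group should twist the aryl ring out of the carbonyl plane and leave the enone slightly more electrophilic. The triazole ring would also lose its conjugation with the alkene once C3 pyramidalised.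

A second thing is what the reactants have to give up. The forecaster pictured them in the gas phase as a bound ion-dipole pair, and it reasoned that part of that stabilisation would be surrendered at the transition state. It argued that a fairly stabilised thiolate and an only moderately better enolate would offer limited driving force. The forecaster concluded with a figure for the barrier. It reasoned that the transition state should be fairly early, and that the forming C3-S6 bond should remain long in the manner of the soft bonds that sulfur forms.

Two quantities now need numbers: the height of the barrier and the C3-S6 distance at the saddle point. Barriers count from the two partners' complex, in gas-phase electronic energy. A neural network potential named OrbMol v2 produced the energies and coordinates. The potential imitates ωB97M-V/def2-TZVPD. A small network trained on similar steps at the potential's target DFT level corrected geometries and energies alike.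

How high is the climb? The step carries a 6.2 kcal/mol barrier. The blind guess of 6.0 kcal/mol for the barrier was 0.2 kcal/mol too low. One arrangement and conformer of the partners was followed, and a lower one may exist.

What separates the two sides of the step? The calculation finds a reaction energy of 0.3 kcal/mol from the first minimum to the last.

How far have the bonds changed at the saddle point? GFN2-xTB yielded charges and Wiberg bond orders. The structure there has a C3-S6 bond order of 0.33 in the transition structure, beside a C4-C3 bond order of 1.48 and a C8-C4 bond order of 1.23.

And where does the charge stand? The hydroxyethanethiolate has given up electron density at the transition state, and the substrate has taken up electron density at the transition state.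

That leaves the distance itself. For the new bond, the optimised structures give C3-S6 of length 1.88 Å at the end of the path. Beside it stands a C3-S6 distance of 2.45 Å at the saddle point. The forecast of 2.42 Å for C3-S6 lay 0.03 Å too short. Not drawn is a hydrogen bond at the start and at the saddle point, from a hydroxyl hydrogen of the hydroxyethanethiolate to S6. The saddle point lies below the separated partners.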